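Notes to self on the hydrogen shift in `[CH2:3]=[CH:9]/[CH:5]=[CH:8]\[C@@H:1](C)OC(C)=O`. On seeing the structures, the forecaster thought of a pericyclic hydrogen transfer across the cis diene. It pictured H1 bridging the two ends of a five-carbon fragment. What the drawing itself says: H1 sits on C1, which also carries a methyl group and the ester oxygen. C3 is the terminal methylene end of the diene. H1-C1 breaks and H1-C3 forms. C1-C8 rises to a double bond, and so does C5-C9. C8-C5 drops to a single bond, and so does C9-C3. The labelled reaction, for later reference, is `CC(=O)O[C@H:1](C)/[CH:8]=[CH:5]\[CH:9]=[CH2:3]>>CC(=O)O/[C:1](C)=[CH:8]/[CH:5]=[CH:9]\[CH3:3]`, and the product is `C/C=C\C=C(/C)OC(C)=O`.

Now the forecaster's chain of thought toward the barrier. The forecaster reasoned that a bond from hydrogen to a tertiary, oxygen-bearing carbon should be weaker than a primary one. It thought that the electrons of that bond would be easier to draw into the delocalised array. The forecaster argued that the oxygen lone pair could feed into partial positive character developing at C1. The forecaster concluded that the barrier should come out below that of the unsubstituted parent diene.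

On geometry, the forecaster reasoned that C1 would release the hydrogen willingly, and it thought that the unsubstituted methylene end would accept it easily. It expected the two partial bonds to hydrogen to be of close to equal length, with the breaking one guessed the longer. The transition state as a whole was expected to be central.

On to the calculation, geometry before energy. The starting point is H1-C1 measuring 1.10 Å at the reactant end of the path. The saddle point has H1-C1 measuring 1.43 Å at the transition state. For this bond, the forecast of 1.43 Å for H1-C1 is exactly the calculated value and counts as a hit. On the other side of the hydrogen the optimised structure shows H1-C3 measuring 1.42 Å, on the way to H1-C3 measuring 1.10 Å at the product end of the path. The blind forecast of 1.39 Å for H1-C3 at the transition state is 0.03 Å shorter than the calculated value and counts as a hit.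

A convention to keep in mind when rereading: charges are IAO charges and bond orders are Wiberg bond orders in the IAO basis, at B3LYP-D3(BJ)/def2-SVP. The hydrogen carries an H1-C1 bond order of 0.44 at the transition state and an H1-C3 bond order of 0.46. Along the carbon chain I note a C1-C8 bond order of 1.31, a C8-C5 bond order of 1.48 and a C5-C9 bond order of 1.44. The chain ends with a C9-C3 bond order of 1.39. In terms of progress, H1-C1 has made 52% of its change in bond order, and H1-C3 has made 48% of its change in bond order. Also worth writing down is a synchronicity of 0.97 at the transition state. Regarding where the saddle point lies on the path, the blind forecast that the transition state would be central holds: the transition state is central.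

Energy comes at the end, with the convention written out in full: unless something else is named, an energy here is an electronic energy at ωB97M-V/def2-TZVP on geometries from B3LYP-D3(BJ)/def2-SVP in the gas phase, and a barrier is counted from the reactant at its lowest located minimum. The calculation finds a 39.0 kcal/mol barrier in electronic energy above the reactant at its lowest located minimum at ωB97M-V/def2-TZVP//B3LYP-D3(BJ)/def2-SVP in the gas phase. Set against that number, the blind forecast of 33.0 kcal/mol for the barrier in electronic energy above the reactant at its lowest located minimum at ωB97M-V/def2-TZVP//B3LYP-D3(BJ)/def2-SVP in the gas phase lies 6.0 kcal/mol under the calculated value.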